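I start from the drawn step: `CCC[C:8]([CH:3]=[CH2:1])=[CH2:4].NC(=O)[CH:2]=[CH2:5]>>CCC[C:8]1=[CH:3][CH2:1][C@@H:2](C(N)=O)[CH2:5][CH2:4]1`. Two bonds have to be made, C1-C2 and C4-C5. In the drawing, C1-C3 drops to a single bond, C8-C4 drops to a single bond, C2-C5 drops to a single bond, and C3-C8 rises to a double bond. The propyl chain stays on C8 and the carbamoyl group stays on C2, so the product is a six-membered ring that carries both.

The step drawn here, read from left to right, is a Diels-Alder reaction.

The saddle point is endo, and there the reacting atoms form a ring of six atoms. Now I pin down the geometries. The saddle point and the minima on both sides were optimised at B3LYP-D3(BJ)/def2-SVP. Every other level I take up is a single point on those geometries. Two questions stand open. How high is the barrier at each level? How far does each number differ from the one at the geometry's own level?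

I need the convention for the energies. The setting, unless another is named: electronic energy, B3LYP-D3(BJ)/def2-SVP, the gas phase, with a barrier measured from the separated molecules.

I begin with the reference. The step has an 8.9 kcal/mol barrier above the separated molecules, in electronic energy at B3LYP-D3(BJ)/def2-SVP in the gas phase. It also carries a reaction energy of -47.9 kcal/mol between the separate, relaxed molecules of the two sides, in electronic energy at B3LYP-D3(BJ)/def2-SVP in the gas phase.

Next comes M06-2X/6-311+G(d,p). This single point yields a 14.3 kcal/mol barrier above the separated molecules, in electronic energy at M06-2X/6-311+G(d,p)//B3LYP-D3(BJ)/def2-SVP in the gas phase. For the two sides of the step I get a reaction energy of -48.1 kcal/mol between the separate, relaxed molecules of the two sides, in electronic energy at M06-2X/6-311+G(d,p)//B3LYP-D3(BJ)/def2-SVP in the gas phase. With B3LYP-D3(BJ)/def2-SVP as the reference, M06-2X/6-311+G(d,p)//B3LYP-D3(BJ)/def2-SVP gives a barrier, counted from the separated molecules, that is 5.4 kcal/mol higher, in electronic energy in the gas phase.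

Then I keep the name in front of the slash and change the basis set, which brings me to M06-2X/def2-TZVP. The single point there yields a 15.7 kcal/mol barrier above the separated molecules, in electronic energy at M06-2X/def2-TZVP//B3LYP-D3(BJ)/def2-SVP in the gas phase. The two sides of the step stand at a reaction energy of -46.3 kcal/mol between the separate, relaxed molecules of the two sides, in electronic energy at M06-2X/def2-TZVP//B3LYP-D3(BJ)/def2-SVP in the gas phase. With B3LYP-D3(BJ)/def2-SVP as the reference, M06-2X/def2-TZVP//B3LYP-D3(BJ)/def2-SVP gives a barrier, counted from the separated molecules, that is 6.8 kcal/mol higher, in electronic energy in the gas phase.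

One level remains, with that basis set and another name in front of the slash: ωB97X-D/def2-TZVP. Here the step has a 17.3 kcal/mol barrier above the separated molecules, in electronic energy at ωB97X-D/def2-TZVP//B3LYP-D3(BJ)/def2-SVP in the gas phase. Its two sides stand at a reaction energy of -48.3 kcal/mol between the separate, relaxed molecules of the two sides, in electronic energy at ωB97X-D/def2-TZVP//B3LYP-D3(BJ)/def2-SVP in the gas phase. With B3LYP-D3(BJ)/def2-SVP as the reference, ωB97X-D/def2-TZVP//B3LYP-D3(BJ)/def2-SVP gives a barrier, counted from the separated molecules, that is 8.4 kcal/mol higher, in electronic energy in the gas phase.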